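`C[C:3](=[CH2:1])[C:9](C)=[N+:7]=[N-:5]`

Question: what does putting a 3-nitrophenyl group on C9 in place of a methyl group do to the barrier and the transition state of the ring closure of `[CH2:1]=[C:3](C)[C:9](C)=[N+:7]=[N-:5]`?

One bond has to be made, C1-N5, and no bond has to break outright. In `C[C:3](=[CH2:1])[C:9](c1cccc([N+](=O)[O-])c1)=[N+:7]=[N-:5]>>C[C:3]1=[C:9](c2cccc([N+](=O)[O-])c2)[N:7]=[N:5][CH2:1]1` the terminal nitrogen N5, which carries the formal negative charge of the diazo unit, closes onto the methylene end C1. As drawn, C1-C3 and C9-N7 drop to single bonds in this step, and C3-C9 rises to a double bond. The product `CC1=C(c2cccc([N+](=O)[O-])c2)N=NC1` holds a five-membered ring. The methyl member is drawn with the same atoms reacting: `C[C:3](=[CH2:1])[C:9](C)=[N+:7]=[N-:5]>>C[C:3]1=[C:9](C)[N:7]=[N:5][CH2:1]1`.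

The one change stands on C9. This atom belongs to C3-C9, a bond that changes its order in the step, and it carries N7 of the diazo unit. It is two bonds away from C1 and two bonds away from N5, the atoms of the new bond. The group on C3 is a methyl group in both members.

Three things are open. What happens to the barrier? How far has the new bond come at each transition state? Where does each reaction end?

Start with the barrier. What follows is electronic energy at ωB97M-V/def2-TZVP on geometries from B3LYP-D3(BJ)/def2-SVP in the gas phase wherever nothing else is named, with each barrier counted from the reactant at its lowest located minimum. In the calculation, going from the methyl member to the 3-nitrophenyl member lowers the barrier in electronic energy above the reactant at its lowest located minimum at ωB97M-V/def2-TZVP//B3LYP-D3(BJ)/def2-SVP in the gas phase by 1.3 kcal/mol, from 26.0 kcal/mol to 24.7 kcal/mol.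

Next come the two transition states, and the bond to ask about is the only one that is made. By bond order is meant the Wiberg bond order in the IAO basis, at B3LYP-D3(BJ)/def2-SVP. How far has C1-N5 come in each member? Here the share of its change in bond order that C1-N5 has made at the transition state of the methyl member, 38%, and that at the transition state of the 3-nitrophenyl member, 38%, are about the same. Where do the two saddle points stand on their paths? The computed answer is that the transition state is early in both members.

Now the end of the step, the five-membered ring in each member. For these two products, the reaction energy in electronic energy between the reactant and the product, each at its lowest located minimum at ωB97M-V/def2-TZVP//B3LYP-D3(BJ)/def2-SVP in the gas phase for the methyl member, -16.3 kcal/mol, and that for the 3-nitrophenyl member, -16.9 kcal/mol, are about the same.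

Turning to the energies from the geometry optimisation, the barrier in electronic energy above the reactant at its lowest located minimum at B3LYP-D3(BJ)/def2-SVP in the gas phase for the 3-nitrophenyl member, 23.4 kcal/mol, is lower than that for the methyl member, 25.7 kcal/mol.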